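`C[CH2:6]/[CH:4]=[CH:10]\[CH:2]=[CH:3]/[C:1](F)=[CH2:8]`

I start with what is drawn. C6 carries a methyl group and the hydrogen H6, and it is joined to C4. Three double bonds line the chain: C4-C10, C2-C3 and C1-C8. C1 carries the fluorine. C8 is a bare methylene end. The step as drawn is `C[CH2:6]/[CH:4]=[CH:10]\[CH:2]=[CH:3]/[C:1](F)=[CH2:8]>>C/[CH:6]=[CH:4]/[CH:10]=[CH:2]\[CH:3]=[C:1](\F)[CH3:8]`.

I read the change off that drawing. The H6-C8 bond forms and the H6-C6 bond breaks. C6-C4, C10-C2 and C3-C1 each rise to a double bond. C4-C10, C2-C3 and C1-C8 each drop to a single bond.

As drawn, from left to right, this step is a [1,7]-sigmatropic hydrogen shift.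

What should this cost? The forecaster pictured a single saddle point with no intermediate. It reasoned that a flexible chain with small end groups should reach a coiled shape easily. It reasoned that the methyl group on C6 should weaken the H6-C6 bond and ease the shift. The forecaster judged that the fluorine on C1 should change this very little.

And the energy of the step? The forecaster reasoned that more alkyl groups on the double bonds would favour the product. It reasoned that fluorine on a more substituted alkene carbon should favour the product too. It expected the step to run downhill.

Now I commit to a convention. Unless something else is named, an energy here is an electronic energy at ωB97M-V/def2-TZVP on geometries from B3LYP-D3(BJ)/def2-SVP in the gas phase, and a barrier is counted from the reactant at its lowest located minimum.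

How high is the climb? The calculation arrives at a 25.9 kcal/mol barrier in electronic energy above the reactant at its lowest located minimum at ωB97M-V/def2-TZVP//B3LYP-D3(BJ)/def2-SVP in the gas phase. The blind forecast of 24.0 kcal/mol for the barrier in electronic energy above the reactant at its lowest located minimum at ωB97M-V/def2-TZVP//B3LYP-D3(BJ)/def2-SVP in the gas phase came out 1.9 kcal/mol too low, which counts as a hit.

Next, the starting point. The path has a reactant end of its own, and I count from there as well. That start gives a 22.5 kcal/mol barrier in electronic energy above the minimum at the reactant end of the path at ωB97M-V/def2-TZVP//B3LYP-D3(BJ)/def2-SVP in the gas phase.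

Now I keep the geometries and change the method. On the geometries optimised at B3LYP-D3(BJ)/def2-SVP, the saddle point's and those of the minima on both sides, the barrier in electronic energy above the reactant at its lowest located minimum in the gas phase comes to 20.3 kcal/mol at B3LYP-D3(BJ)/def2-SVP, 19.5 kcal/mol at PBE0-D3(BJ)/def2-TZVP, 22.8 kcal/mol at ωB97X-D/6-311+G(d,p), 23.4 kcal/mol at ωB97X-D/def2-TZVP and 25.9 kcal/mol at ωB97M-V/def2-TZVP.

I take the shifts one at a time. In electronic energy in the gas phase, the change from B3LYP-D3(BJ)/def2-SVP to PBE0-D3(BJ)/def2-TZVP//B3LYP-D3(BJ)/def2-SVP moves the barrier, counted from the reactant at its lowest located minimum, by 0.8 kcal/mol, which counts as about the same. Next, in electronic energy in the gas phase, the change from B3LYP-D3(BJ)/def2-SVP to ωB97X-D/6-311+G(d,p)//B3LYP-D3(BJ)/def2-SVP raises the barrier, counted from the reactant at its lowest located minimum, by 2.5 kcal/mol. And then, in electronic energy in the gas phase, the change from B3LYP-D3(BJ)/def2-SVP to ωB97X-D/def2-TZVP//B3LYP-D3(BJ)/def2-SVP raises the barrier, counted from the reactant at its lowest located minimum, by 3.1 kcal/mol.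

Where does the step lead? I get a reaction energy of -5.9 kcal/mol in electronic energy between the separate, relaxed molecules of the two sides at ωB97M-V/def2-TZVP//B3LYP-D3(BJ)/def2-SVP in the gas phase. I also note a reaction energy of -3.8 kcal/mol in electronic energy between the minima at the two ends of the path at ωB97M-V/def2-TZVP//B3LYP-D3(BJ)/def2-SVP in the gas phase. I add a reaction energy of -4.5 kcal/mol in electronic energy between the minima at the two ends of the path at B3LYP-D3(BJ)/def2-SVP in the gas phase. The blind forecast of -4.0 kcal/mol for the reaction energy in electronic energy between the separate, relaxed molecules of the two sides at ωB97M-V/def2-TZVP//B3LYP-D3(BJ)/def2-SVP in the gas phase came out 1.9 kcal/mol too high, which counts as a hit.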